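In `Cc1ccc(C[C:4]#[CH:2])cc1.C[S:6][OH:8]>>Cc1ccc(C[C:4](=[CH2:2])[S@:6](C)=[O:8])cc1`, C2-H8 and C4-S6 form, and O8-H8 breaks. C2-C4, drawn as a triple bond on the left, is drawn as a double bond on the right, and S6-O8 goes from a single to a double bond. O8 stays attached to S6, and so does the methyl group. H8 travels from O8 to C2, the terminal alkyne carbon, and S6 attaches to C4, the carbon that carries the methylene group joined to the ring.

The step drawn here, read from left to right, is a syn addition of a sulfenic acid to an alkyne over five centres, giving the vinyl sulfoxide.

One saddle point joins these two ends, and its height can be quoted as several numbers. How high is it, and how much does the answer depend on the kind of energy and on the method? The bare electronic energy comes to begin with. What follows is electronic energy at ωB97M-V/def2-TZVP on geometries from B3LYP-D3(BJ)/def2-SVP in the gas phase wherever nothing else is named, with each barrier counted from the complex of the two partners. The calculation arrives at a barrier above the complex of the two partners, in electronic energy at ωB97M-V/def2-TZVP//B3LYP-D3(BJ)/def2-SVP in the gas phase that comes to 18.5 kcal/mol.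

What becomes of that number once the vibrations enter? Zero-point energy is the vibrational energy that a molecule retains even in its lowest vibrational state. With this term included, the saddle point stands at a barrier above the complex of the two partners, in electronic energy with zero-point energy at ωB97M-V/def2-TZVP//B3LYP-D3(BJ)/def2-SVP in the gas phase that comes to 16.3 kcal/mol. At B3LYP-D3(BJ)/def2-SVP in the gas phase, electronic energy with zero-point energy in place of electronic energy lowers the barrier, counted from the complex of the two partners, by 2.2 kcal/mol.

What does enthalpy make of the step? Here the saddle point stands at a barrier above the complex of the two partners, in enthalpy at ωB97M-V/def2-TZVP//B3LYP-D3(BJ)/def2-SVP in the gas phase that comes to 15.1 kcal/mol. At B3LYP-D3(BJ)/def2-SVP in the gas phase, enthalpy in place of electronic energy lowers the barrier, counted from the complex of the two partners, by 3.4 kcal/mol.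

And free energy? The harmonic treatment brings a barrier above the complex of the two partners, in free energy (harmonic, 1 atm) at ωB97M-V/def2-TZVP//B3LYP-D3(BJ)/def2-SVP in the gas phase that comes to 18.4 kcal/mol. At B3LYP-D3(BJ)/def2-SVP in the gas phase, free energy (harmonic, 1 atm) in place of electronic energy moves the barrier, counted from the complex of the two partners, by 0.1 kcal/mol, which counts as about the same.

How much hangs on the low modes? Treating them after Grimme brings a barrier above the complex of the two partners, in free energy (low modes after Grimme, 1 atm) at ωB97M-V/def2-TZVP//B3LYP-D3(BJ)/def2-SVP in the gas phase that comes to 17.7 kcal/mol. At B3LYP-D3(BJ)/def2-SVP in the gas phase, free energy (low modes after Grimme, 1 atm) in place of electronic energy moves the barrier, counted from the complex of the two partners, by 0.8 kcal/mol, which counts as about the same.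

The standard state is the last choice among the kinds of energy. With the other standard state stand a barrier above the complex of the two partners, in free energy (harmonic, 1 M) at ωB97M-V/def2-TZVP//B3LYP-D3(BJ)/def2-SVP in the gas phase that comes to 18.4 kcal/mol and a barrier above the complex of the two partners, in free energy (low modes after Grimme, 1 M) at ωB97M-V/def2-TZVP//B3LYP-D3(BJ)/def2-SVP in the gas phase that comes to 17.7 kcal/mol.

What if the method itself is exchanged? The geometries stay as they are from here on. The barrier in electronic energy above the complex of the two partners in the gas phase, always with the saddle point and the minima on both sides as optimised at B3LYP-D3(BJ)/def2-SVP, comes to 14.9 kcal/mol at B3LYP-D3(BJ)/def2-SVP, 19.4 kcal/mol at M06-2X/6-31G(d), 11.9 kcal/mol at PBE0-D3(BJ)/def2-SVP, 11.5 kcal/mol at PBE0-D3(BJ)/def2-TZVP and 18.5 kcal/mol at ωB97M-V/def2-TZVP.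

How does each of these compare with the level that produced the geometries? From B3LYP-D3(BJ)/def2-SVP to M06-2X/6-31G(d)//B3LYP-D3(BJ)/def2-SVP the barrier, counted from the complex of the two partners, rises by 4.5 kcal/mol; both barriers are in electronic energy in the gas phase.

Two of the remaining levels share one functional and differ in the basis set. From B3LYP-D3(BJ)/def2-SVP to PBE0-D3(BJ)/def2-SVP//B3LYP-D3(BJ)/def2-SVP the barrier, counted from the complex of the two partners, falls by 3.0 kcal/mol; both barriers are in electronic energy in the gas phase. From B3LYP-D3(BJ)/def2-SVP to PBE0-D3(BJ)/def2-TZVP//B3LYP-D3(BJ)/def2-SVP the barrier, counted from the complex of the two partners, falls by 3.4 kcal/mol; both barriers are in electronic energy in the gas phase.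

Where does the step lead, once the former H8 sits on C2 and S6 on C4?

The path has a -16.9 kcal/mol reaction energy between the minima at the two ends of the path, in electronic energy at B3LYP-D3(BJ)/def2-SVP in the gas phase.

The step has a -23.7 kcal/mol reaction energy between the minima at the two ends of the path, in electronic energy at ωB97M-V/def2-TZVP//B3LYP-D3(BJ)/def2-SVP in the gas phase.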